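Notes to self on a four-ring closure, forecast against calculation. The forecaster saw only the drawn structures, the list of bonds that change, the method and the medium. It saw no energy, no geometry and no bond order.

The reaction is `N/[N:2]=[C:6](\N)[C:1](O)=[CH2:9]>>N[N:2]1[CH2:9][C:1](O)=[C:6]1N`. Reading it off the drawing: in the open chain `[CH2:9]=[C:1](O)/[C:6](N)=[N:2]/N`, N2 is doubly bonded to C6, C6 is singly bonded to C1, and C1 is doubly bonded to the methylene end C9. N2 carries an amino group, C6 another amino group, and C1 a hydroxyl group. In `N[C:6]1=[C:1](O)[CH2:9][N:2]1N` the chain ends are joined. C9-N2 forms. C1-C9 drops to a single bond, C6-C1 rises to a double bond, and C6-N2 drops to a single bond. The drawn product is a ring of four atoms with all three substituents still in place.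

The forecaster reasoned that joining the termini of a conjugated four-atom chain is a four-electron electrocyclic closure. It reasoned that the termini would have to twist toward each other in a conrotatory sense. The forecaster argued that the small ring being built should be costly while the open chain would give up its conjugation. In the forecaster's view the amino and hydroxyl groups might polarise the termini somewhat, but it thought that they would open no easier route. From this the forecaster concluded that the barrier should be very high. The forecaster assumed that trading an open conjugated chain for a small ring would cost energy, and it inferred that the transition state should therefore lie late. It pictured a ring already largely closed, and it expected the new bond to be correspondingly short at that point.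

Now the calculation, starting with geometry. At the saddle point the reacting atoms make a ring of four, and the optimised structure has a C9-N2 distance of 1.98 Å at the transition state, to be set beside a C9-N2 distance of 1.51 Å at the product end of the path. On that length, the blind forecast of 2.05 Å for C9-N2 at the transition state came out 0.07 Å too long, which counts as a hit.

Next question: how high is the climb? Convention for my own later reading: what follows is electronic energy at ωB97M-V/def2-TZVP on geometries from B3LYP-D3(BJ)/def2-SVP in the gas phase wherever nothing else is named, with each barrier counted from the minimum at the reactant end of the path. The closure comes out with a 52.7 kcal/mol barrier in electronic energy above the minimum at the reactant end of the path at ωB97M-V/def2-TZVP//B3LYP-D3(BJ)/def2-SVP in the gas phase. The blind forecast of 40.0 kcal/mol for the barrier in electronic energy above the minimum at the reactant end of the path at ωB97M-V/def2-TZVP//B3LYP-D3(BJ)/def2-SVP in the gas phase came out 12.7 kcal/mol too low.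

Last question: how far along are the bonds at the top? A note on definitions: the charges are IAO charges and the bond orders are of Wiberg's kind, in the IAO basis, at B3LYP-D3(BJ)/def2-SVP. The ring atoms are linked by a C9-N2 bond order of 0.59 at the transition state, a C1-C9 bond order of 1.23 and a C6-C1 bond order of 1.47. The remaining ring bond shows a C6-N2 bond order of 1.20. C9-N2 has covered 60% of the way to its product bond order. Regarding where the saddle point lies, the blind forecast that the transition state would be late does not hold: this is a central transition state.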